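The forecaster could see the two drawn structures, the list of bonds that change, and the method and medium to be used. It could see no energy, no distance and no bond order from the calculation itself.

The starting material is `C[C:3]12[NH+:5]=[C-:6][CH:9]1[CH:1]2N`. As drawn, C3, C9 and C1 make a three-membered ring. C3, N5, C6 and C9 make a four-membered ring, and the two rings share one edge. N5 carries a formal positive charge and C6 a formal negative one. C3 bears a methyl group and C1 an amino group. The product is `C/[C:3]([NH:5][C:6]#[CH:9])=[CH:1]/N`, an open chain without formal charges. To get there, C3-C9 breaks and C1-C9 breaks, so C9 ends up bonded only to C6 and its hydrogen. C6-C9 is drawn single on the left and triple on the right. C3-C1 rises to a double bond, and N5-C6 drops to a single bond. N5 still ties the alkyne end to the alkene end.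

The forecaster reasoned that a small bicycle with separated charges stores energy and that opening it to a neutral chain should release it. It therefore expected a low barrier. The forecaster concluded that the transition state would look like the starting material, with both bonds to C9 stretched only a short way. Of the two, C1-C9 was expected to be the more stretched, since the forecaster thought the amino group on C1 could steady any charge that develops there. C3-C9 should trail, in the forecaster's view, since it also belongs to the four-membered ring and would have to wait for the alkyne to form.

Now the optimised saddle point, which has a single imaginary frequency of 509i cm-1. Start with the bond shared by the two rings. The calculation puts C3-C9 at 1.52 Å at the reactant end of the path, and then C3-C9 at 1.92 Å at the transition state. The forecast of 1.85 Å for C3-C9 is 0.07 Å shorter than the calculated value and counts as a hit.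

The other bond to C9 belongs to the three-membered ring alone. The geometries show C1-C9 at 1.56 Å at the reactant end of the path and C1-C9 at 2.59 Å at the transition state. On this distance, the forecast of 2.05 Å for C1-C9 is 0.54 Å shorter than the calculated value.

Distances are one way to read a saddle point, and bond orders are another. A word on definitions: the charges are IAO charges and the bond orders are of Wiberg's kind, in the IAO basis, at B3LYP-D3(BJ)/def2-SVP. For the ring-only bond, C1-C9 has covered 95% of the way to its product bond order at the transition state. For the shared bond, C3-C9 has covered 49% of the way to its product bond order. The bonds that stay also tell something: the saddle point has C6-C9 with a bond order of 2.04 and C3-C1 with a bond order of 1.38. As for the motion across the top, of the stretching of the two breaking bonds in the imaginary mode, C3-C9 makes up 73%. Followed from end to end, the path runs in two stages through a single transition state, with no minimum between them.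

Where on the path does the saddle point sit? On average the two breaking bonds stand at 72% of their change in bond order at the transition state. The blind forecast that the transition state would be early does not hold: the transition state is late.

That leaves the energies. For these, what follows is electronic energy at ωB97M-V/def2-TZVP on geometries from B3LYP-D3(BJ)/def2-SVP in the gas phase wherever nothing else is named, with each barrier counted from the minimum at the reactant end of the path. The ring opening comes with a -36.6 kcal/mol reaction energy in electronic energy between the minima at the two ends of the path at ωB97M-V/def2-TZVP//B3LYP-D3(BJ)/def2-SVP in the gas phase. The climb to the saddle point is a barrier in electronic energy above the minimum at the reactant end of the path at ωB97M-V/def2-TZVP//B3LYP-D3(BJ)/def2-SVP in the gas phase that comes to 25.9 kcal/mol. Against that figure, the blind forecast of 13.0 kcal/mol for the barrier in electronic energy above the minimum at the reactant end of the path at ωB97M-V/def2-TZVP//B3LYP-D3(BJ)/def2-SVP in the gas phase lies 12.9 kcal/mol under the calculated value.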